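What does it mean when someone quotes "the barrier" of this step, and which number is it?

Let us begin with the drawing: `[N-:7]=[N+:9]=[O:2].C[C:6]#[C:5]c1ccco1>>C[c:6]1[n:7][n:9][o:2][c:5]1-c1ccco1`. On the left stand two molecules. In the three-atom partner, O2 sits at one end, N7 at the other and N9 in the middle, with a positive formal charge on N9 and a negative one on N7. In the alkyne, C6 carries a methyl group and C5 carries a furan ring, and a triple bond joins the two carbons. On the right, O2 is bonded to C5 and N7 to C6, so O2-C5 and N7-C6 are the two new bonds. O2, N9, N7, C6 and C5 now make up a ring of five atoms, with the methyl group and the furan ring on its two carbons.

As drawn, from left to right, this step is a 1,3-dipolar cycloaddition of nitrous oxide to an alkyne.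

Going from left to right, the system passes a saddle point, and every barrier for this step refers to that one point. Three questions are open. How high does it lie? From where is its height counted? Does the height stay the same when the energy method changes on the same structures?

Let us take them in turn. Here the level is ωB97M-V/def2-TZVP//B3LYP-D3(BJ)/def2-SVP in the gas phase, energies are told in electronic energy and a barrier is measured from the separated molecules, save where something else is named. For the height itself, the calculation gives a 30.5 kcal/mol barrier at ωB97M-V/def2-TZVP//B3LYP-D3(BJ)/def2-SVP in the gas phase, in electronic energy, above the separated molecules.

That count starts from two molecules apart from each other. The two partners can also sit together in a complex at the reactant end of the path, and this minimum is a starting point of its own. The same saddle point then stands at a 33.3 kcal/mol barrier at ωB97M-V/def2-TZVP//B3LYP-D3(BJ)/def2-SVP in the gas phase, in electronic energy, above the complex of the two partners. How far apart do the two starting points lie at the level that produced the geometries? Counted from the complex of the two partners the barrier in electronic energy at B3LYP-D3(BJ)/def2-SVP in the gas phase is 4.1 kcal/mol higher than counted from the separated molecules. Keep basis-set superposition in mind: with a double-zeta basis, partners that sit close use each other's basis functions, so the complex and the saddle point both come out a few kcal/mol too low relative to the separated molecules.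

Next comes the third question. What does each level give? Keeping the structures of the saddle point and of the minima on both sides as B3LYP-D3(BJ)/def2-SVP gave them, the barrier in electronic energy above the separated molecules in the gas phase is 24.7 kcal/mol at B3LYP-D3(BJ)/def2-SVP, 27.4 kcal/mol at B3LYP-D3(BJ)/def2-TZVP, 25.3 kcal/mol at PBE0-D3(BJ)/def2-SVP and 30.5 kcal/mol at ωB97M-V/def2-TZVP. Two of these values can be set against the level that produced the geometries. With B3LYP-D3(BJ)/def2-SVP as the reference, B3LYP-D3(BJ)/def2-TZVP//B3LYP-D3(BJ)/def2-SVP gives a barrier, counted from the separated molecules, that is 2.7 kcal/mol higher, in electronic energy in the gas phase. With B3LYP-D3(BJ)/def2-SVP as the reference, PBE0-D3(BJ)/def2-SVP//B3LYP-D3(BJ)/def2-SVP moves the barrier, counted from the separated molecules, by no more than 0.6 kcal/mol, in electronic energy in the gas phase: the two values count as about the same.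

Where does the step lead? The optimised structures give a reaction energy of -38.7 kcal/mol at B3LYP-D3(BJ)/def2-SVP in the gas phase, in electronic energy, between the minima at the two ends of the path. The path ends with a reaction energy of -41.1 kcal/mol at ωB97M-V/def2-TZVP//B3LYP-D3(BJ)/def2-SVP in the gas phase, in electronic energy, between the minima at the two ends of the path.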